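`O=[C:9]=[CH:4]Br.C1COC([CH:1]=[O:2])O1`

Bromine sits on C4. C4 also carries one hydrogen and a double bond to C9. C9 has a second double bond, to the ketene oxygen, so C9 stands between two double bonds. That partner is `O=[C:9]=[CH:4]Br`. The other partner is `[O:2]=[CH:1]C1OCCO1`. Its C1 bears one hydrogen and a dioxolane ring, and O2 is the oxygen of its carbonyl group. The dioxolane ring joins C1 through the ring carbon between its two oxygens. No formal charge appears on either partner.

Which bonds must change? C4-C1 forms. C9-O2 forms. C4-C9 drops to a single bond, and C1-O2 drops to a single bond. C9, C4, C1 and O2 end up in one ring. The product `O=C1O[C@H](C2OCCO2)[C@H]1Br` is a four-membered lactone. I commit to that list.

What would one expect from these structures alone? One would expect C9 to be strongly electrophilic and O2 to be the nucleophilic end of the carbonyl. The forecaster reasoned that O2 would attack C9 first because the empty orbital of the ketene would be concentrated there. The forecaster expected C9-O2 to lead and C4-C1 to follow. The forecaster thought the transition state would be central. The forecaster reasoned that the path would run in one continuous stage because C4-C1 would close smoothly once C9-O2 stood. The forecaster judged an uncatalysed addition of this type to be fairly demanding.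

Now I walk the path from the reactant end. I fix the ground rules for that walk. The level is B3LYP-D3(BJ)/def2-SVP in the gas phase and the energies are given in electronic energy, unless something else is named; a barrier is counted from the complex of the two partners. The charges are IAO charges and the bond orders are of Wiberg's kind, in the IAO basis.

The place to find is the top of the climb. Where does the transition state lie? The transition state lies at 33% of the stretch of the path in which the bonds change. I stop there and look at the two forming bonds. In the calculation, 33% into the stretch of the path in which the bonds change, the electronic energy at B3LYP-D3(BJ)/def2-SVP in the gas phase stands at 20.0 kcal/mol above the complex of the two partners; C4-C1 is 2.20 Å long (bond order 0.32), C9-O2 is 1.90 Å long (0.35). The blind forecast that the transition state would be central does not hold: judged by how far the bond changes have come, the transition state is early.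

The height of that point is the barrier, so I write it down. The calculation gives a barrier in electronic energy above the complex of the two partners at B3LYP-D3(BJ)/def2-SVP in the gas phase that comes to 20.0 kcal/mol. Beside it stands a barrier in electronic energy above the complex of the two partners at ωB97M-V/def2-TZVP//B3LYP-D3(BJ)/def2-SVP in the gas phase that comes to 21.6 kcal/mol. The blind forecast of 25.0 kcal/mol for the barrier in electronic energy above the complex of the two partners at B3LYP-D3(BJ)/def2-SVP in the gas phase was 5.0 kcal/mol too high.

Do the two new bonds change together or one after the other? I check where each one stands in its own change. C4-C1 reaches half of its change at 42% of the stretch of the path in which the bonds change, and C9-O2 reaches half of its change at 42% of that stretch. As to the sequence, the blind forecast that C9-O2 would change before C4-C1 along the path stays open: the calculation does not settle it.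

Next I look at the same two bonds at the product end of the stretch. In the computed path, 100% into the stretch of the path in which the bonds change, the electronic energy at B3LYP-D3(BJ)/def2-SVP in the gas phase stands at 18.2 kcal/mol below the complex of the two partners; C4-C1 is 1.58 Å long (bond order 0.94), C9-O2 is 1.39 Å long (0.97).

And the shape of the whole path? The blind forecast that the path would run in one stage holds: the path runs in one stage.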